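What can be read from `O=c1o[cH:5][cH:1][cH:4][cH:6]1.CN(C)C(=O)[C:8](C)=[CH2:7]>>CN(C)C(=O)[C@:8]1(C)[C@H:5]2OC(=O)[C@H:6]([CH:4]=[CH:1]2)[CH2:7]1` alone? The forecaster reasoned that the pyrone would be a reluctant partner, since its ring would have to sacrifice some delocalisation. The step drawn here, read from left to right, is a Diels-Alder reaction of a 2-pyrone with an alkene. Partner A is `O=c1[cH:6][cH:4][cH:1][cH:5]o1`, which bears C1, C4, C5 and C6, and partner B is `[CH2:7]=[C:8](C)C(=O)N(C)C`, which bears C7 and C8. Two bonds form, C6-C7 and C5-C8, and a bridged bicyclic lactone results. C4-C1 rises to a double bond, while C6-C4, C1-C5 and C7-C8 each drop to a single bond.

What of the second molecule? The forecaster judged partner B to be weakly activated, because the dimethylamide group should withdraw only weakly through its carbonyl. The methyl group on C8 should also stand in the way at the very carbon that would have to bond. From these points the forecaster inferred a figure for the barrier.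

Should the two new bonds close alike? The forecaster argued that they should differ. C8 would carry both the methyl and the amide group and would become quaternary, so C5-C8 was expected to be the laggard. The forecaster reasoned that C6-C7 would be the more advanced bond, since C7 would be the exposed and electron-poor end of the alkene. The forecaster guessed a length for each bond on that footing. The forecaster concluded that the saddle point would be central, since the shorter bond would be on its way while the longer one would have only begun.

Three things now have to be settled: the height of the climb, the lengths at the saddle point, and how far the bonds have come. Any height needs its terms named first. What follows is free energy (low modes after Grimme, 1 atm) at PBE0-D3(BJ)/def2-SVP on geometries from B3LYP-D3(BJ)/def2-SVP in the gas phase wherever nothing else is named, with each barrier counted from the complex of the two partners.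

Where does the path end? The calculation reports a reaction energy of -18.9 kcal/mol in free energy (low modes after Grimme, 1 atm) between the minima at the two ends of the path at PBE0-D3(BJ)/def2-SVP//B3LYP-D3(BJ)/def2-SVP in the gas phase. What does bending the molecules cost, and what comes back from their contact? The 22.0 kcal/mol of electronic energy to distort partner A, the 17.2 kcal/mol of electronic energy to distort partner B and the electronic interaction energy of -21.9 kcal/mol between them add up to the barrier of 17.3 kcal/mol in electronic energy above the separated molecules at B3LYP-D3(BJ)/def2-SVP in the gas phase. Which of the two pays the greater share? The electronic distortion energy of partner B at B3LYP-D3(BJ)/def2-SVP in the gas phase, 17.2 kcal/mol, is smaller than that of partner A, 22.0 kcal/mol. How high does the saddle point stand above the complex? The computed step carries a 26.1 kcal/mol barrier in free energy (low modes after Grimme, 1 atm) above the complex of the two partners at PBE0-D3(BJ)/def2-SVP//B3LYP-D3(BJ)/def2-SVP in the gas phase. The blind forecast of 30.0 kcal/mol for the barrier in free energy (low modes after Grimme, 1 atm) above the complex of the two partners at PBE0-D3(BJ)/def2-SVP//B3LYP-D3(BJ)/def2-SVP in the gas phase was 3.9 kcal/mol too high.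

Next come the distances. The optimised structure has a C6-C7 distance of 2.21 Å at the transition state. The forecast of 2.15 Å for C6-C7 was 0.06 Å too short, which counts as a hit. The other new bond comes in with a C5-C8 distance of 2.20 Å. The forecast of 2.55 Å for C5-C8 was 0.35 Å too long. Set side by side, C6-C7 at the transition state, 2.21 Å, and C5-C8, 2.20 Å, are about the same. What remains to be covered? The path ends with a C6-C7 distance of 1.56 Å at the product end of the path and a C5-C8 distance of 1.57 Å.

Distances alone leave open how far the bonding has come, and that needs a second measure. Here by bond order is meant the Wiberg bond order in the IAO basis, by charge the IAO charge, at B3LYP-D3(BJ)/def2-SVP. The new bonds show a bond order of 0.39 for C6-C7 at the transition state and a bond order of 0.37 for C5-C8. C6-C7 has covered 40% of the way to its product bond order, and C5-C8 has covered 39% of the way to its product bond order. What of the bonds that change order in the ring? The saddle point has a bond order of 1.50 for C4-C1, a bond order of 1.35 for C6-C4 and a bond order of 1.34 for C1-C5. The alkene of partner B shows a bond order of 1.44 for C7-C8. Along the path the bonds change in one stage, and at the transition state, C6-C7 and C5-C8 are about equally far along. On average the two forming bonds stand at 40% of their change in bond order at the transition state. The blind forecast that the transition state would be central does not hold: the saddle point is early.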